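A: Take the groups in `CO[C:9]1=[C:7](OC)[C@@H:2](Oc2ccccc2)[C:6]1=O>>CO[C:9](/[C:7](OC)=[CH:2]/Oc1ccccc1)=[C:6]=O`: C2 carries a phenoxy group and a hydrogen, C7 and C9 each carry a methoxy group, and C6 is the carbonyl carbon. The reactant holds a four-membered ring of carbons.

B: Which bonds have to change to reach the right-hand side?

A: C6-C2 breaks. C7-C2 rises to a double bond, C9-C7 drops to a single bond, and C6-C9 rises to a double bond. C6 keeps its oxygen throughout.

B: So what are we calling this step?

A: The step drawn here, read from left to right, is an electrocyclic ring opening of a cyclobutenone to a vinylketene.

B: What would someone with only the structures in hand say about the climb?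

A: The forecaster reasoned that the phenoxy group on C2 would turn outward as the ring opens. It expected the lone pair of that oxygen to mix with the breaking bond. The forecaster concluded that the barrier should sit somewhat under that of a cyclobutenone without substituents.

B: And the end of the path, from the same standpoint?

A: The forecaster judged that conjugation of the ring double bond with the carbonyl would stabilise the reactant. It reasoned that opening the ring would pay back energy, and that losing this conjugation would offset part of the gain. It expected the vinylketene to lie above the reactant.

B: Then to the saddle point. How high is it?

A: Barriers are counted from the reactant at its lowest located minimum; unless something else is named they are given in electronic energy, in the gas phase, at ωB97M-V/def2-TZVP//B3LYP-D3(BJ)/def2-SVP. The calculation has a barrier in electronic energy above the reactant at its lowest located minimum at ωB97M-V/def2-TZVP//B3LYP-D3(BJ)/def2-SVP in the gas phase that comes to 29.8 kcal/mol. The blind forecast of 26.0 kcal/mol for the barrier in electronic energy above the reactant at its lowest located minimum at ωB97M-V/def2-TZVP//B3LYP-D3(BJ)/def2-SVP in the gas phase lies 3.8 kcal/mol under the calculated value.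

B: Does the count shift if it starts somewhere else?

A: Starting from that other minimum, the step shows a barrier in electronic energy above the minimum at the reactant end of the path at ωB97M-V/def2-TZVP//B3LYP-D3(BJ)/def2-SVP in the gas phase that comes to 29.3 kcal/mol.

B: Keep the geometries and change the level. What happens?

A: The barrier in electronic energy above the reactant at its lowest located minimum in the gas phase, always with the saddle point and the minima on both sides as optimised at B3LYP-D3(BJ)/def2-SVP, comes to 25.1 kcal/mol at B3LYP-D3(BJ)/def2-SVP, 28.1 kcal/mol at B3LYP/6-31G(d), 30.0 kcal/mol at M06-2X/6-31G(d) and 29.8 kcal/mol at ωB97M-V/def2-TZVP.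

B: How far do the two cheaper single points move?

A: Set against B3LYP-D3(BJ)/def2-SVP, B3LYP/6-31G(d)//B3LYP-D3(BJ)/def2-SVP raises the barrier, counted from the reactant at its lowest located minimum, by 3.0 kcal/mol, both in electronic energy in the gas phase. Likewise, set against B3LYP-D3(BJ)/def2-SVP, M06-2X/6-31G(d)//B3LYP-D3(BJ)/def2-SVP raises the barrier, counted from the reactant at its lowest located minimum, by 4.9 kcal/mol, both in electronic energy in the gas phase.

B: Where does the step lead?

A: The step has a reaction energy in electronic energy between the minima at the two ends of the path at ωB97M-V/def2-TZVP//B3LYP-D3(BJ)/def2-SVP in the gas phase that comes to 21.1 kcal/mol. The path shows a reaction energy in electronic energy between the minima at the two ends of the path at B3LYP-D3(BJ)/def2-SVP in the gas phase that comes to 18.1 kcal/mol. The calculation also finds a reaction energy in electronic energy between the separate, relaxed molecules of the two sides at ωB97M-V/def2-TZVP//B3LYP-D3(BJ)/def2-SVP in the gas phase that comes to 17.6 kcal/mol. The blind forecast of 7.0 kcal/mol for the reaction energy in electronic energy between the separate, relaxed molecules of the two sides at ωB97M-V/def2-TZVP//B3LYP-D3(BJ)/def2-SVP in the gas phase lies 10.6 kcal/mol under the calculated value.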